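Student: How high is the barrier for `Fc1cccc([N:4]=[N+:3]=[N-:9])c1.C=CC(=O)[CH:8]=[CH2:5]>>C=CC(=O)[C@@H:8]1[N:4](c2cccc(F)c2)[N:3]=[N:9][CH2:5]1`, and what does its transition state look like?

Tutor: Seeing only the structures, a blind forecaster thought of the azide as the dipole and of the carbon-carbon double bond beside the carbonyl group as electron-poor. It mistook the terminal nitrogen N9 for the nucleophilic end, which in an azide is the substituted nitrogen, and reasoned that N9 would attack C5 and that the aryl-bearing N4 would close onto C8. The forecaster argued that the azide would give electrons into the low empty orbital of the enone. The forecaster expected N9-C5 to be shorter than N4-C8 at the transition state. It judged that N4-C8 would form at the more substituted carbon next to the carbonyl group. Both forming bonds should stay long at the transition state, and the forecaster concluded that it would be early. The forecaster reasoned that this azide and enone would react sluggishly and that the barrier would include the entropic cost of bringing two molecules together.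

Now read the drawing atom by atom. The step drawn here, read from left to right, is a 1,3-dipolar cycloaddition of an azide to an alkene. Partner A is `[N-:9]=[N+:3]=[N:4]c1cccc(F)c1`, which bears N3, N4 and N9, and partner B is `C=CC(=O)[CH:8]=[CH2:5]`, which bears C5 and C8. N4 carries the aryl ring, N3 is the central nitrogen and N9 is the free end of the azide. C8 carries the carbonyl group and C5 is the methylene end of the same double bond. The second vinyl group on the ketone stays as drawn. N4-C8 and N9-C5 form, and the ring that closes holds C8, N4, N3, N9 and C5. N4-N3 drops to a single bond, and C8-C5 drops to a single bond.

Take the path next, then the bonds one at a time. The path has a single stage, with a single imaginary frequency of 425i cm-1 at its saddle point. At that saddle point the calculation has an N4-C8 distance of 2.24 Å at the transition state, and the forecast of 2.40 Å for N4-C8 is 0.16 Å longer than the calculated value. The new bond at C5 comes with an N9-C5 distance of 1.95 Å. The forecast of 2.15 Å for N9-C5 is 0.20 Å longer than the calculated value. For scale, the path ends with an N4-C8 distance of 1.46 Å at the product end of the path and an N9-C5 distance of 1.48 Å.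

The bond orders are of Wiberg's kind, in the IAO basis and the charges are IAO charges, at B3LYP-D3(BJ)/def2-SVP. How far have the bonds come by the transition state? The forming bonds stand at N4-C8 with a bond order of 0.28 at the transition state and N9-C5 with a bond order of 0.48. N4-C8 has covered 29% of the way to its product bond order, and N9-C5 has covered 47% of the way to its product bond order. The two forming bonds have made 38% of their change in bond order on average, and the blind forecast that the transition state would be early holds: this is an early transition state. The bonds already present in the two partners stand at N4-N3 with a bond order of 1.39 at the transition state, C8-C5 with a bond order of 1.44 and N9-N3 with a bond order of 2.06. N9-C5 is further along than N4-C8 at the transition state. Now the motion across the saddle point: N4-C8 makes up 27% of the stretching of the two forming bonds in the imaginary mode, and N9-C5 makes up 73% of the stretching of the two forming bonds in the imaginary mode. Turning to the frontier orbitals, the gap from the HOMO of partner B to the LUMO of partner A at B3LYP-D3(BJ)/def2-SVP, 5.7 eV, is larger than the gap from the HOMO of partner A to the LUMO of partner B at B3LYP-D3(BJ)/def2-SVP, 4.3 eV.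

What does it cost to reach this structure? What follows is free energy (harmonic, 1 M) at B3LYP-D3(BJ)/def2-TZVP on geometries from B3LYP-D3(BJ)/def2-SVP in the gas phase, with each barrier counted from the separated molecules, wherever nothing else is named. Let us split the cost into distortion and interaction. The 23.9 kcal/mol of electronic energy to distort partner A, the 7.5 kcal/mol of electronic energy to distort partner B and the electronic interaction energy of -21.7 kcal/mol between them add up to the barrier of 9.7 kcal/mol in electronic energy above the separated molecules at B3LYP-D3(BJ)/def2-SVP in the gas phase. At B3LYP-D3(BJ)/def2-SVP, in electronic energy, a conductor-like polarizable continuum model of acetonitrile in place of the gas phase raises the barrier, counted from the separated molecules, by 1.3 kcal/mol. At B3LYP-D3(BJ)/def2-SVP, in electronic energy, the SMD (solvation model based on density) continuum model of acetonitrile in place of the gas phase moves the barrier, counted from the separated molecules, by 0.1 kcal/mol: the two values count as about the same. Over the whole step the calculation has a -7.0 kcal/mol reaction energy at B3LYP-D3(BJ)/def2-TZVP//B3LYP-D3(BJ)/def2-SVP in the gas phase, in free energy (harmonic, 1 M), between the separate, relaxed molecules of the two sides. That leaves the barrier you asked about. Level after level on the same structures (the saddle point and the minima on both sides, from B3LYP-D3(BJ)/def2-SVP), the barrier in free energy (harmonic, 1 M) above the separated molecules in the gas phase reads 21.5 kcal/mol at B3LYP-D3(BJ)/def2-SVP, 24.2 kcal/mol at PBE0-D3(BJ)/def2-TZVP, 27.8 kcal/mol at ωB97M-V/def2-TZVP, 26.6 kcal/mol at ωB97X-D/6-311+G(d,p) and 25.3 kcal/mol at B3LYP-D3(BJ)/def2-TZVP. The blind forecast of 25.5 kcal/mol for the barrier in free energy (harmonic, 1 M) above the separated molecules at B3LYP-D3(BJ)/def2-TZVP//B3LYP-D3(BJ)/def2-SVP in the gas phase lies 0.2 kcal/mol over the calculated value and counts as a hit. On the same geometries the more reliable ωB97M-V/def2-TZVP gives this step a reaction energy of -16.2 kcal/mol in free energy.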